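`C[C:8](/[CH:1]=[C:3](/c1cccc([N+](=O)[O-])c1)[CH:5]=[CH2:4])=[C:9]=O`

Which bonds have to be made and broken among C1, C3, C4, C5, C8 and C9 to turn the left side of `C[C:8](/[CH:1]=[C:3](/c1cccc([N+](=O)[O-])c1)[CH:5]=[CH2:4])=[C:9]=O>>C[C:8]1=[CH:1][C:3](c2cccc([N+](=O)[O-])c2)=[CH:5][CH2:4][C:9]1=O` into its right side?

As drawn, from left to right, this step is a six-electron ring closure of a dienylketene to a cyclohexa-2,4-dienone.

C9-C4 forms, and it is the one new bond between atoms that stand apart on the left side. No bond between two atoms is gone outright. The other changes lie in bonds already present. C9-C8 drops to a single bond, C1-C3 drops to a single bond, and C5-C4 drops to a single bond. C8-C1 rises to a double bond, and C3-C5 rises to a double bond.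

The molecule on the left is an open chain. At its ketene end, C9 carries a double bond to C8 and a double bond to the oxygen, and it bears no hydrogen. C8 bears a methyl group and is joined to C1, which bears one hydrogen. C3 bears a phenyl ring with a nitro group in the meta position. C5 bears one hydrogen, and C4 is a methylene end with two hydrogens. As drawn, the double bond C1-C3 has C8 and C5 on the same side.

The molecule on the right is a ketone built on a six-membered carbocycle, with the oxygen outside the ring. In it, C9 is the carbonyl carbon, flanked by C8 and C4, and C4 is a ring methylene flanked by C5 and C9.

By reaction energy is meant the difference between the minima at the two ends of the path; the comparison is of electronic energies in the gas phase; only the level of the energy changes: the geometries are those of B3LYP-D3(BJ)/def2-SVP.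

For this step the calculation gives a reaction energy of -32.4 kcal/mol at B3LYP-D3(BJ)/def2-SVP and of -29.6 kcal/mol at B3LYP-D3(BJ)/def2-TZVP; the shift is +2.8 kcal/mol.

Among the 67 steps counted for this class, the median shift is +2.7 kcal/mol, with eight of ten between +2.2 kcal/mol and +3.1 kcal/mol; this step, one of those counted, lies inside that span.

With a further step of this class in hand, add 2.7 kcal/mol to its reaction energy at B3LYP-D3(BJ)/def2-SVP to estimate the one at B3LYP-D3(BJ)/def2-TZVP, give or take 0.5 kcal/mol, that span's farthest reach from its median; the margin tells how well the one level can stand in for the other in this class, not how accurate either is.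

On this step: -32.4 kcal/mol plus 2.7 kcal/mol gives -29.7 kcal/mol; at B3LYP-D3(BJ)/def2-TZVP the calculation gives -29.6 kcal/mol; the difference, 0.1 kcal/mol, is inside the margin.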